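`CCOC(=O)[C@H:3]1[CH:6]=[N:2][CH2:9]1>>CCOC(=O)/[CH:3]=[CH:6]\[N:2]=[CH2:9]`

`FC(F)[C@@H:3]1[CH:6]=[N:2][CH2:9]1>>FC(F)/[CH:3]=[CH:6]\[N:2]=[CH2:9]`

The two reactions shown share their class: either one, taken from left to right as drawn, is a four-electron ring opening of a 1-azetine.

The ethoxycarbonyl member and the difluoromethyl member share one reacting core: on the left-hand side a four-membered ring of C3, C6, N2 and C9, with a double bond between C6 and N2; on the right-hand side an open chain in which C3, C6, N2 and C9 stand in a row. The bond changes as drawn are the same in the two members. C3-C9 breaks, and the ring is gone with it. C3-C6 rises to a double bond, N2-C9 rises to a double bond, and C6-N2 drops to a single bond. The one group that is changed stands on C3: the ethoxycarbonyl member carries an ethoxycarbonyl group there, the difluoromethyl member a difluoromethyl group. On each side the group is bonded to C3 itself, an atom whose bonds change: an end of the breaking bond on the left-hand side, an end of the new double bond on the right-hand side.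

The four numbers rest on the structures optimised at B3LYP-D3(BJ)/def2-SVP; reaction energies are ranked with their signs, the more negative being the lower, and not ranked at 1.0 kcal/mol or less apart; the four reaction energies are electronic energies, computed for the gas phase; right-hand side less left-hand side, taken between the reactant and the product, each at its lowest located minimum: that is either member's reaction energy. For the reaction energy at B3LYP/def2-SVP the calculation returns -9.8 kcal/mol for the ethoxycarbonyl member and -8.8 kcal/mol for the difluoromethyl member: too close to call, the difference being 1.0 kcal/mol. The ethoxycarbonyl member's reaction energy at B3LYP-D3(BJ)/def2-SVP amounts to -10.1 kcal/mol, the difluoromethyl member's to -8.3 kcal/mol: the ethoxycarbonyl member is lower in reaction energy by 1.8 kcal/mol. The difference, the difluoromethyl member's reaction energy less the ethoxycarbonyl member's, is what a formal exchange would cost or give: the difluoromethyl member's reaction forwards together with the ethoxycarbonyl member's backwards. On going from B3LYP/def2-SVP to B3LYP-D3(BJ)/def2-SVP the reaction energy of the ethoxycarbonyl member shifts by -0.3 kcal/mol, the one of the difluoromethyl member by +0.5 kcal/mol; the difference was +1.0 kcal/mol and becomes +1.8 kcal/mol: a change of 0.8 kcal/mol. From 336 reactions of this class 399 pairs were formed and counted: a pair's difference changes by a median of 0.3 kcal/mol, against 1.0 kcal/mol for a reaction energy alone, both as sizes; in eight pairs out of ten the change is 0.7 kcal/mol or less; ranking is possible at B3LYP/def2-SVP for 312 pairs: at B3LYP-D3(BJ)/def2-SVP the ranking comes out the same in 297, opposite in 1, too close to call in 14; this pair is one of the pairs counted for the class. Looking ahead to the next pair of this class, take the difference as it stands at B3LYP/def2-SVP and use that value at B3LYP-D3(BJ)/def2-SVP: eight pairs out of ten stay within 0.7 kcal/mol; the lower member stays the lower in 297 of 312 pairs that can be ranked; a difference changes by 0.3 kcal/mol in the median, a reaction energy on its own shifts by 1.0 kcal/mol: at least twice as much; the counts compare one setting with the other and give no verdict on either level. Held against that rule, this pair's difference changes by 0.8 kcal/mol, outside the rule's 0.7 kcal/mol; the call is too close at B3LYP/def2-SVP; at B3LYP-D3(BJ)/def2-SVP the lower reaction energy belongs to the ethoxycarbonyl member.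

How often such an estimate holds was counted on some computed cases of the class; for further cases it may hold less often.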